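Let us write the step on the board and stand back from it: `CC(C)(C)C[S:9][O:3][CH2:2][C:8]#[CH:5]>>CC(C)(C)C[S@:9]([CH:5]=[C:8]=[CH2:2])=[O:3]`.

The forecaster judged the product side strongly favoured the moment it saw these two structures. Before we follow that thought, we should name what we are looking at. As drawn, from left to right, this step is a [2,3]-sigmatropic rearrangement of a propargylic sulfenate to an allenyl sulfoxide.

So let us read the left-hand structure slowly, atom by atom. A neopentyl group sits on S9. S9 is joined to O3, O3 is joined to the methylene carbon C2, and C2 is joined to C8, which carries a triple bond to the terminal carbon C5. On the right, S9 is bound to C5 and doubly bound to O3, and the chain C5, C8, C2 has become a cumulated pair of double bonds ending in a methylene. Now we can say which bonds change as drawn. C5-S9 forms and C2-O3 breaks. C8-C2 rises to a double bond, O3-S9 rises to a double bond, and C5-C8 drops to a double bond. The atoms S9, O3, C2, C8 and C5 make up the ring of five atoms at the transition state.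

Back to the forecaster, then, and to its accounts of what is given up and what is gained. The forecaster reasoned that a weak sulfur-oxygen single bond and a weak carbon-oxygen bond would be traded for a strong sulfur-oxygen double bond and a carbon-sulfur bond. It thought the allene would cost only a moderate price against the alkyne. The forecaster concluded that the step should be markedly exothermic. The forecaster argued that such a drive should give a transition state resembling the reactant, an early one. The forecaster expected C2-O3 to be only moderately stretched at that point, and it expected C5-S9 to be still long, well beyond a normal single bond. From that drive and that early character the forecaster reasoned its way to a figure for the barrier and to a figure for each of the two distances.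

Now we open the calculation, and we take the geometry one bond at a time. We start with the carbon-oxygen bond that has to go. On the reactant side we have C2-O3 measuring 1.42 Å at the reactant end of the path. The saddle point shows C2-O3 measuring 1.86 Å at the transition state. The forecast of 1.95 Å for C2-O3 is 0.09 Å longer than the calculated value and counts as a hit.

Next comes the bond that sulfur makes to the terminal carbon. In the finished product we read C5-S9 measuring 1.83 Å at the product end of the path. At the saddle point we find C5-S9 measuring 2.27 Å at the transition state. The forecast of 2.40 Å for C5-S9 is 0.13 Å longer than the calculated value and counts as a hit.

With the geometry on the board, we can come to the energies. For all of them from here on, the level is ωB97M-V/def2-TZVP//B3LYP-D3(BJ)/def2-SVP in the gas phase and the energies are given in electronic energy, unless something else is named; a barrier is counted from the reactant at its lowest located minimum. For the balance of the whole step the calculation has a reaction energy in electronic energy between the separate, relaxed molecules of the two sides at ωB97M-V/def2-TZVP//B3LYP-D3(BJ)/def2-SVP in the gas phase that comes to -2.9 kcal/mol. At this level the step is less exothermic than the forecaster expected. Then there is the climb itself. The path passes over a barrier of 23.1 kcal/mol in electronic energy above the reactant at its lowest located minimum at ωB97M-V/def2-TZVP//B3LYP-D3(BJ)/def2-SVP in the gas phase. The blind forecast of 16.0 kcal/mol for the barrier in electronic energy above the reactant at its lowest located minimum at ωB97M-V/def2-TZVP//B3LYP-D3(BJ)/def2-SVP in the gas phase lies 7.1 kcal/mol under the calculated value.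

What remains is the bonding at the saddle point, and we need one definition for it. Here, by bond order is meant the Wiberg bond order in the IAO basis, by charge the IAO charge, at B3LYP-D3(BJ)/def2-SVP. For the two bonds drawn as forming and breaking we see C5-S9 with a bond order of 0.43 at the transition state and C2-O3 with a bond order of 0.50. Around the ring we also see C8-C2 with a bond order of 1.40, O3-S9 with a bond order of 1.11 and C5-C8 with a bond order of 2.35.

Let us set a few charges side by side, each atom at both points. For sulfur we write S9 with a charge of 0.31 e at the reactant end of the path and S9 with a charge of 0.68 e at the transition state. For oxygen we write O3 with a charge of -0.50 e at the reactant end of the path and O3 with a charge of -0.65 e at the transition state. For the terminal carbon we write C5 with a charge of -0.22 e at the reactant end of the path and C5 with a charge of -0.25 e at the transition state.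

Now we trace the path as a whole. The path runs in one stage. Along the path C5-S9 and C2-O3 change together.

How far have the bonds come at the saddle point? C5-S9 has covered 52% of the way to its product bond order at the transition state, and C2-O3 has covered 48% of the way to its product bond order. The two forming and breaking bonds have made 50% of their change in bond order on average. The blind forecast that the transition state would be early does not hold: this is a central transition state.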